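The forecaster pictured the pyridone as a two-handed shuttle. The reaction as drawn is `CC(C)(C)O[C@@:4](Oc1ccccc1)([N@@H+:3](CCCCCCN)CC(N)=O)[O-:2].[nH:5]1cccc[c:11]1=[O:10]>>CC(O[C@:4]([OH:2])([N:3](CCCCCCN)CC(=O)N)Oc1ccccc1)(C)C.c1ccc[c:11]([OH:10])[n:5]1`. The change drawn is a proton relay via 2-pyridone that turns a zwitterionic tetrahedral adduct into the neutral form.

In the substrate, C4 bears O2, N3, a tert-butoxy group and a phenoxy group. O2 carries the formal negative charge and N3 the formal positive charge, and H3 is bonded to N3. The other substituents on N3 are a six-carbon chain ending in an amino group and a methylene bearing an amide group. In the pyridone, H5 is bonded to the ring atom N5, and O10 is double-bonded to C11, the ring neighbour of N5. Between the two sides O2-H5 and H3-O10 form, while N3-H3 and N5-H5 break: two bonds form and two break.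

The forecaster reasoned that the separated charges on neighbouring N3 and O2 would be very costly in the gas phase. Neutralising them should release a lot of energy, and the transition state should lie early, close to the reactants. The forecaster assumed that the weak contacts between the partners would be short and that little reorganisation would be needed. The loss of zero-point energy in the two stretching modes should erode the electronic barrier further. From this the forecaster inferred its figure for the free energy barrier. For the two bonds that break, the forecaster judged that O2 would be the strongest base present and mistook N5-H5 for the more acidic partner, though the ammonium N3-H3 is the stronger acid. In the forecaster's view, N5-H5 should therefore be clearly stretched at the saddle point. N3-H3 should be stretched more modestly, because its transfer would need the ring to have gained charge first.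

Both energies and geometries rest on OrbMol v2, which is a neural network potential. The zero is the minimum at the start of the path, in gas-phase free energy (298 K, 1 atm, low modes after Grimme); at the start of the path the molecules form a single complex.

The first question is the height of the step. The calculation yields a barrier that comes to 2.9 kcal/mol. The blind guess of 3.0 kcal/mol for the barrier lies 0.1 kcal/mol over the calculated value. The start is one located arrangement of the partners, in one conformer, which need not be the lowest.

The bonds that form come next. The optimised transition state has O2-H5 of length 1.13 Å at the saddle point and H3-O10 at 1.39 Å in the transition structure. The products have O2-H5 at 1.00 Å at the product end of the path and H3-O10 at 1.00 Å at the product end.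

GFN2-xTB gave the bond orders, of Wiberg's kind. The transition state carries O2-H5 with a bond order of 0.53 at the saddle point and H3-O10 with a bond order of 0.27. For the bonds that break, the same structure carries N3-H3 with a bond order of 0.61 and N5-H5 with a bond order of 0.33. Beside these stand C4-O2 with a bond order of 1.12 and O10-C11 with a bond order of 1.36.

The lengths of the bonds that break remain. On the substrate side, the reactants have N3-H3 measuring 1.05 Å at the start of the path, and the transition state has N3-H3 measuring 1.14 Å at the saddle. The guess of 1.20 Å for N3-H3 is 0.06 Å longer than the calculated value. On the pyridone side, the reactants have N5-H5 measuring 1.05 Å at the path's start, and the transition state has N5-H5 of length 1.38 Å in the transition state. The guess of 1.33 Å for N5-H5 is 0.05 Å shorter than the calculated value. The potential was built to copy ωB97M-V/def2-TZVPD. The energy of the saddle point was lowered by three tenths of a kcal/mol, a shift fitted to DFT on steps of this kind.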